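The question is which atoms of this step bond, what each side of it is, and how the step stands within its class.

In `COC/[C:6]([CH:5]=[CH2:7])=[CH:8]/[C:4](C)=[C:1]=O>>COC[C:6]1=[CH:5][CH2:7][C:1](=O)[C:4](C)=[CH:8]1`, the groups at the reacting atoms read straight off the drawing: C1 is the central carbon of the ketene and bears the oxygen, its neighbour C4 bears a methyl group, and C7 is the methylene end of a vinyl group attached through C5 to C6, which bears a methoxymethyl group. As drawn, from left to right, this step is a six-electron ring closure of a dienylketene to a cyclohexa-2,4-dienone.

The left side is an open chain in which the ketene is joined through C4, C8 and C6 to the vinyl group. The right side is a ketone with a six-membered ring, which runs C1, C4, C8, C6, C5, C7 and back to C1. C1-C7 forms as the new bond, and no bond breaks. C1-C4 drops to a single bond, as do C8-C6 and C5-C7. C4-C8 rises to a double bond, and C6-C5 rises to a double bond. C1, the ketene centre on the left, is on the right a ketone carbon flanked by C4 and C7.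

Electronic energies in the gas phase are used throughout; each reaction energy is taken between the reactant and the product, each at its lowest located minimum; one set of geometries, optimised at B3LYP-D3(BJ)/def2-SVP, serves both levels. At M06-2X/def2-TZVP this step's reaction energy is -29.2 kcal/mol; at ωB97M-V/def2-TZVP it is -31.1 kcal/mol; that is a shift of -1.9 kcal/mol. Within the class, over 127 counted steps, the shift has its median at -2.3 kcal/mol; -3.1 kcal/mol to -1.8 kcal/mol holds eight of ten; among those counted, this step lies inside that span. For a further step of this class, the reaction energy at ωB97M-V/def2-TZVP is estimated as the one at M06-2X/def2-TZVP less 2.3 kcal/mol; 0.8 kcal/mol is the margin (how far that span reaches from its median); the margin tells how well the one level can stand in for the other in this class, not how accurate either is. Applied to this step, the rule turns -29.2 kcal/mol into -31.5 kcal/mol (less 2.3 kcal/mol), against -31.1 kcal/mol at ωB97M-V/def2-TZVP; the two values lie 0.4 kcal/mol apart, inside the margin.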